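Pair to keep straight: `COC(=O)C[C@H:5](C)[C:7](=O)[N:9]=[N+:6]=[N-:1]>>COC(=O)C[C@H:5](C)[N:9]=[C:7]=O.[N:6]#[N:1]` and `COC[C@H:5](C)[C:7](=O)[N:9]=[N+:6]=[N-:1]>>COC[C@H:5](C)[N:9]=[C:7]=O.[N:6]#[N:1]`. The two reactions shown share their class: either one, taken from left to right as drawn, is a Curtius rearrangement.

Same in both: one molecule on the left-hand side, two on the right-hand side. The left-hand side is a carbonyl azide, with the chain N9, N6, N1 attached to the carbonyl carbon C7, and C7 bonded to C5. The right-hand side is an isocyanate plus dinitrogen, the dinitrogen being N6 and N1 as a separate molecule. Bonds, the same for both members: C5-N9 is new on the right-hand side. C5-C7 is gone, and N9-N6 is gone. C7-N9 rises to a double bond, and N6-N1 rises to a triple bond. C7 ends as the middle atom of the isocyanate, between N9 and its oxygen.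

The one change is the group on C5. The (methoxycarbonyl)methyl member has a methylene bearing the ester group there, the methoxymethyl member a methylene bearing a methoxy group. On both sides that group sits on C5, an atom whose bonds change: on the left-hand side C5 links it to C7, on the right-hand side to N9. The ester or methoxy part stands one atom off C5, beyond the methylene.

Either member's reaction energy is a difference between the separate, relaxed molecules of the two sides: right-hand side less left-hand side; neither the kind of energy nor the medium changes: each number is an electronic reaction energy in the gas phase; the four numbers rest on the structures optimised at B3LYP-D3(BJ)/def2-SVP; reaction energies are ranked with their signs, the more negative being the lower, and not ranked at 1.0 kcal/mol or less apart. At B3LYP/def2-SVP the (methoxycarbonyl)methyl member shows a reaction energy of -45.7 kcal/mol, the methoxymethyl member one of -48.5 kcal/mol, so that the methoxymethyl member lies 2.8 kcal/mol lower. The (methoxycarbonyl)methyl member's reaction energy at B3LYP-D3(BJ)/def2-SVP amounts to -44.1 kcal/mol, the methoxymethyl member's to -46.1 kcal/mol: the methoxymethyl member is lower in reaction energy by 2.0 kcal/mol. Run the methoxymethyl member's reaction forwards and the (methoxycarbonyl)methyl member's backwards, on paper: the energy of that exchange is the methoxymethyl member's reaction energy less the (methoxycarbonyl)methyl member's. Putting B3LYP-D3(BJ)/def2-SVP in place of B3LYP/def2-SVP shifts the (methoxycarbonyl)methyl member's reaction energy by +1.6 kcal/mol and the methoxymethyl member's by +2.4 kcal/mol; that takes the difference from -2.8 kcal/mol to -2.0 kcal/mol: a change of 0.8 kcal/mol. For 297 pairs from 203 reactions of the class, this change of level shifts a reaction energy by 3.1 kcal/mol and the difference within a pair by 0.3 kcal/mol, median sizes; in eight pairs out of ten the difference changes by at most 1.0 kcal/mol; of 145 pairs with a lower member at B3LYP/def2-SVP, that member is still the lower at B3LYP-D3(BJ)/def2-SVP in 126, the other one in none, and the call is too close in 19; that count includes this pair. On a further pair from this class, estimate the difference at B3LYP-D3(BJ)/def2-SVP by the one at B3LYP/def2-SVP; eight times out of ten the two lie within 1.0 kcal/mol; of the 145 ranked pairs the ranking survives in 126; one reaction energy alone shifts by 3.1 kcal/mol in the median, at least double the 0.3 kcal/mol of a difference; what is measured is the change of level, not the error of either level. Held against that rule, this pair's difference changes by 0.8 kcal/mol, within the rule's 1.0 kcal/mol; and the methoxymethyl member keeps the lower reaction energy from B3LYP/def2-SVP to B3LYP-D3(BJ)/def2-SVP.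

How often such an estimate holds was counted on some computed cases of the class; for further cases it may hold less often.

The reaction energies are better taken from ωB97M-V/def2-TZVP, which on the same geometries gives -52.0 kcal/mol for the (methoxycarbonyl)methyl member and -55.1 kcal/mol for the methoxymethyl member.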